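Let us start with what you can read off the drawing, before any energy comes up. Here is the diene, `C1C[C:5](=[CH2:8])[C:3]1=[CH2:1]`, and here is the aldehyde, `CCC[CH:6]=[O:4]`. What sits on the atoms that will react? The two diene ends, C1 and C8, are bare methylene ends, each with two hydrogens and nothing else. Next to them stand C3 and C5, which are bonded to each other and belong to a four-membered ring, with two further methylene groups completing that ring. On the aldehyde, C6 carries a propyl group and one hydrogen, and O4 is double-bonded to C6 and carries nothing else.

Now bring the two together: `C1C[C:5](=[CH2:8])[C:3]1=[CH2:1].CCC[CH:6]=[O:4]>>CCC[C@H:6]1[CH2:1][C:3]2=[C:5](CC2)[CH2:8][O:4]1`. Which bonds change? C1-C6 forms and C8-O4 forms. C6-O4 drops to a single bond, C1-C3 drops to a single bond, C5-C8 drops to a single bond, and C3-C5 rises to a double bond. You end with a six-membered ring holding one oxygen, fused to the four-membered ring through C3 and C5.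

If both ways make the same bonds, what is there to choose between? The propyl group on C6. The paths go by two names, exo and endo, with propyl as the group that fixes the name. The exo path leads to `CCC[C@H:6]1[CH2:1][C:3]2=[C:5](CC2)[CH2:8][O:4]1` and the endo path leads to `CCC[C@@H:6]1[CH2:1][C:3]2=[C:5](CC2)[CH2:8][O:4]1`, but the two drawings are mirror images, and the sense drawn for the stereocentre at C6 is arbitrary: each path gives both enantiomers. On either path the reacting atoms form a ring of six atoms at the transition state.

What would you guess from this alone? The forecaster reasoned that the aldehyde would have no second pi system to offer. The endo arrangement would place the propyl chain against the diene, where it should gain nothing electronically and should suffer contact with the ring. The exo arrangement would leave the chain in open space and would put the small aldehyde hydrogen in the inner position. The forecaster expected that the exo path would have the lower barrier, and it guessed a size for the gap between the two barriers.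

Unless something else is named, an energy here is an electronic energy at ωB97M-V/def2-TZVP on geometries from B3LYP-D3(BJ)/def2-SVP in the gas phase and a barrier is counted from the separated molecules. Now the two barriers: the blind forecast that the exo path would have the lower barrier does not hold: the barrier in electronic energy above the separated molecules at ωB97M-V/def2-TZVP//B3LYP-D3(BJ)/def2-SVP in the gas phase on the endo path, 26.7 kcal/mol, is lower than that on the exo path, 28.0 kcal/mol. The blind forecast of 1.5 kcal/mol for the gap by which the exo path would lie below the other, both barriers taken in electronic energy above the separated molecules at ωB97M-V/def2-TZVP//B3LYP-D3(BJ)/def2-SVP in the gas phase, came out 2.8 kcal/mol too large.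

What does the comparison of the two paths come to? The endo path is favoured over the exo path, of the paths computed. In numbers, the barrier in electronic energy above the separated molecules at ωB97M-V/def2-TZVP//B3LYP-D3(BJ)/def2-SVP in the gas phase of the exo path lies 1.3 kcal/mol above that of the endo path.

Turn now to the saddle points themselves, and take the two forming bonds on each path. The optimised exo structure has 2.04 Å for C1-C6 and 2.00 Å for C8-O4 at the exo transition state. The optimised endo structure has 1.99 Å for C1-C6 and 2.04 Å for C8-O4 at the endo transition state. Take one bond at a time and set the two structures side by side. For the new carbon-carbon bond, C1-C6 at the endo transition state, 1.99 Å, is shorter than that bond at the exo transition state, 2.04 Å. For the new carbon-oxygen bond, C8-O4 at the exo transition state, 2.00 Å, is shorter than that bond at the endo transition state, 2.04 Å.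

How far have the bonds come? You need one convention for that: the bond orders are of Wiberg's kind, in the IAO basis, at B3LYP-D3(BJ)/def2-SVP. Looking inside the endo structure, at the endo transition state, C8-O4 is less advanced than C1-C6. Where do the saddle points stand along their paths? The transition state is central in both paths. And between the paths, the two paths are about the same in the mean share of their change in bond order that the two forming bonds have made and the synchronicity, all at the transition state.

What lies at the far end of each path? The reaction energy in electronic energy between the separate, relaxed molecules of the two sides at ωB97M-V/def2-TZVP//B3LYP-D3(BJ)/def2-SVP in the gas phase on the endo path, -23.0 kcal/mol, and that on the exo path, -23.0 kcal/mol, are about the same.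

One more look at the barriers, this time from the calculation that supplied the geometries: the barrier in electronic energy above the separated molecules at B3LYP-D3(BJ)/def2-SVP in the gas phase on the endo path, 21.7 kcal/mol, and that on the exo path, 22.4 kcal/mol, are about the same.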